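Notes to self, for the next time I open this. Bonds to make and break in `N#C[C:9]1(C#N)[CH2:6][N:1]1c1ccc(-c2ccccn2)cc1>>N#C[C-:9](C#N)[N+:1](c1ccc(-c2ccccn2)cc1)=[CH2:6]`: no new bond is made, C9-C6 breaks, and N1-C6 rises to a double bond. Reading the reactant: the three-membered ring is N1, C6 and C9. C9 holds both cyano groups, C6 is the methylene end, and N1 carries the aryl group with the pyridyl ring on it. Reading the product: the ring is gone, N1 and C9 are still bonded, N1 has a formal plus charge and C9 a formal minus charge.

As drawn, from left to right, this step is a ring opening of an aziridine to an azomethine ylide.

The saddle point and the minima on both sides were optimised at B3LYP-D3(BJ)/def2-SVP, and each other level below is a single point on those geometries. Open questions for me: how high is the barrier to breaking C9-C6 at each level? What sign does the reaction energy take at each level? What is the shift against the geometry's own level?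

Unless something else is named, an energy here is an electronic energy at B3LYP-D3(BJ)/def2-SVP in the gas phase, and a barrier is counted from the reactant at its lowest located minimum.

Start at the geometry's own level, where the calculation has a barrier of 24.1 kcal/mol in electronic energy above the reactant at its lowest located minimum at B3LYP-D3(BJ)/def2-SVP in the gas phase. For the two sides of the step, this level has a reaction energy in electronic energy between the separate, relaxed molecules of the two sides at B3LYP-D3(BJ)/def2-SVP in the gas phase that comes to -1.5 kcal/mol.

Now strip off the dispersion term, which leaves a barrier of 23.7 kcal/mol in electronic energy above the reactant at its lowest located minimum at B3LYP/def2-SVP//B3LYP-D3(BJ)/def2-SVP in the gas phase. The two sides then come out with a reaction energy in electronic energy between the separate, relaxed molecules of the two sides at B3LYP/def2-SVP//B3LYP-D3(BJ)/def2-SVP in the gas phase that comes to -0.6 kcal/mol. On that term alone: at B3LYP-D3(BJ)/def2-SVP, in electronic energy, the D3(BJ) dispersion term moves the barrier, counted from the reactant at its lowest located minimum, by 0.4 kcal/mol, which counts as about the same.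

Next, another functional on the same basis set, which yields a barrier of 29.9 kcal/mol in electronic energy above the reactant at its lowest located minimum at ωB97X-D/def2-SVP//B3LYP-D3(BJ)/def2-SVP in the gas phase. Its figure for the two sides is a reaction energy in electronic energy between the separate, relaxed molecules of the two sides at ωB97X-D/def2-SVP//B3LYP-D3(BJ)/def2-SVP in the gas phase that comes to 5.4 kcal/mol. The shift comes next: set against B3LYP-D3(BJ)/def2-SVP, ωB97X-D/def2-SVP//B3LYP-D3(BJ)/def2-SVP raises the barrier, counted from the reactant at its lowest located minimum, by 5.7 kcal/mol, both in electronic energy in the gas phase.

The last single point changes functional and basis set at once, and the calculation there has a barrier of 32.3 kcal/mol in electronic energy above the reactant at its lowest located minimum at ωB97M-V/def2-TZVP//B3LYP-D3(BJ)/def2-SVP in the gas phase. For the two sides, it has a reaction energy in electronic energy between the separate, relaxed molecules of the two sides at ωB97M-V/def2-TZVP//B3LYP-D3(BJ)/def2-SVP in the gas phase that comes to 6.4 kcal/mol. Its shift closes these notes: set against B3LYP-D3(BJ)/def2-SVP, ωB97M-V/def2-TZVP//B3LYP-D3(BJ)/def2-SVP raises the barrier, counted from the reactant at its lowest located minimum, by 8.2 kcal/mol, both in electronic energy in the gas phase.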